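Notes to self on this step: `C[CH2:7][C@H:6](CC=O)[N+:4](C)(C)[O-:3]>>C/[CH:7]=[CH:6]/CC=O.C[N:4](C)[OH:3]`.

The forecaster pictured O3 reaching back for H7 on C7 as soon as it saw the structures. The forecaster reasoned that C6-N4 would break in the same motion through a cyclic arrangement of atoms, with no intermediate on the way.

Worth reading off the drawing at this point. N4 carries a formal plus charge, two methyl groups and O3, and O3 carries the formal minus charge. N4 is bonded to C6, which also bears the chain that ends in the aldehyde group. C7 is the neighbouring carbon, and it carries a methyl group and H7. H7-O3 forms, H7-C7 and C6-N4 break, and C7-C6 rises to a double bond.

The forecaster expected H7-C7 to be noticeably stretched at the transition state and H7-O3 to be partly formed. It reasoned that the strongly charged O3 would be a good acceptor and that the compact cyclic arrangement would govern the two distances to H7. The forecaster guessed one definite length for each of those two bonds. The forecaster reasoned that bond breaking and bond forming would balance at this point, and it concluded that the transition state would be central. The forecaster inferred one barrier figure from the gentle heating that this kind of step should need.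

As drawn, from left to right, this step is a Cope elimination.

Now for what the calculated path does, taking the bonds one by one and beginning at the hydrogen. The bond that H7 leaves opens with H7-C7 at 1.10 Å at the reactant end of the path, and the saddle point has H7-C7 at 1.31 Å at the transition state. The forecast of 1.34 Å for H7-C7 proved 0.03 Å too long, which counts as a hit.

Over on the oxygen side, the saddle point has H7-O3 at 1.30 Å, and the path ends with H7-O3 at 0.97 Å at the product end of the path. For the length at the saddle point, the blind forecast of 1.27 Å for H7-O3 at the transition state proved 0.03 Å too short, which counts as a hit.

The carbon-nitrogen bond stands at C6-N4 at 1.55 Å at the reactant end of the path and then at C6-N4 at 2.14 Å at the transition state.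

Next come the electronic quantities. Bond orders are Wiberg bond orders in the IAO basis and charges are IAO charges, at B3LYP-D3(BJ)/def2-SVP. The atom in transit carries a charge of 0.14 e on H7 at the reactant end of the path and then a charge of 0.23 e on H7 at the transition state. The carbon that gives it up carries a charge of -0.23 e on C7 at the reactant end of the path and then a charge of -0.28 e on C7 at the transition state. The nitrogen carries a charge of 0.28 e on N4 at the reactant end of the path and then a charge of 0.11 e on N4 at the transition state.

The saddle point itself has H7-O3 with a bond order of 0.39, H7-C7 with a bond order of 0.49 and C6-N4 with a bond order of 0.37. The pair of carbons drawn as the alkene shows C7-C6 with a bond order of 1.32. The bond order of H7-C7 at the transition state, 0.49, is larger than that of C6-N4, 0.37.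

Counting progress along each bond, H7-O3 has covered 47% of the way to its product bond order at the transition state, and H7-C7 has covered 49% of the way to its product bond order. At the transition state, H7-C7 and H7-O3 are about equally far along. For the carbon-nitrogen bond, C6-N4 has covered 58% of the way to its product bond order at the transition state. The three forming and breaking bonds have made 51% of their change in bond order on average. The blind forecast that the transition state would be central holds: the transition state is central.

That leaves the energies. Unless the sentence names something else, read every energy as electronic energy with zero-point energy at ωB97M-V/def2-TZVP on geometries from B3LYP-D3(BJ)/def2-SVP in the gas phase and every barrier as measured from the reactant at its lowest located minimum. The step as a whole carries a reaction energy that comes to 1.1 kcal/mol between the separate, relaxed molecules of the two sides, in electronic energy with zero-point energy at ωB97M-V/def2-TZVP//B3LYP-D3(BJ)/def2-SVP in the gas phase. In the calculation the climb to the saddle point comes out as a barrier of 24.4 kcal/mol above the reactant at its lowest located minimum, in electronic energy with zero-point energy at ωB97M-V/def2-TZVP//B3LYP-D3(BJ)/def2-SVP in the gas phase. The blind forecast of 27.0 kcal/mol for the barrier in electronic energy with zero-point energy above the reactant at its lowest located minimum at ωB97M-V/def2-TZVP//B3LYP-D3(BJ)/def2-SVP in the gas phase proved 2.6 kcal/mol too high.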